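The forecaster reasoned from a drawing and nothing else. I go to that same drawing: `C[C:6](=[CH2:2])[CH:7]=[O:3].CCS[CH:5]=[CH2:8]>>CCS[C@@H:5]1[O:3][CH:7]=[C:6](C)[CH2:2][CH2:8]1`. As drawn, from left to right, this step is a hetero-Diels-Alder reaction of a heterodiene with an alkene. Partner A is `[CH2:2]=[C:6](C)[CH:7]=[O:3]`, which bears C2, O3, C6 and C7, and partner B is `[CH2:8]=[CH:5]SCC`, which bears C5 and C8.

I read the atoms. C2 is the methylene end of partner A, O3 is its carbonyl oxygen, and C6 carries the methyl group. C8 is the methylene end of partner B, and C5 carries the sulfur. Two bonds form, C2-C8 and O3-C5. The product ring has six atoms: O3, C7, C6, C2, C8 and C5. As drawn, C6-C7 rises to a double bond. C2-C6 drops to a single bond, and so do C7-O3 and C8-C5.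

Now the forecaster's line of thought. The forecaster pictured electrons running from the sulfur-bearing alkene into partner A. It reasoned that the sulfur lone pair should make C8 nucleophilic. It reasoned that C8 would attach to C2, the electron-poor terminus. O3 would capture C5, which would carry developing positive character. C2-C8 should form first and stand well along at the transition state, and O3-C5 should trail with the oxygen loosely attached. The forecaster judged that the carbon-carbon distance would stay above a full bond, and that the carbon-oxygen distance would be long. It concluded that the transition state would be early. The forecaster reasoned that partner B was only moderately activated, and that the methyl group on C6 would slightly disfavour close approach. From those two points the forecaster inferred its barrier above the complex of the partners.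

That is the forecast. I leave it there and open the calculation.

I begin with geometry, one new bond at a time. The optimised structure has C2-C8 at 1.86 Å at the transition state. The forecast of 2.05 Å for C2-C8 came out 0.19 Å too long. Then the ring's other new bond: the calculation has O3-C5 at 2.78 Å, and the forecast of 2.60 Å for O3-C5 came out 0.18 Å too short. For scale I set down the product: C2-C8 at 1.53 Å at the product end of the path and O3-C5 at 1.42 Å.

I want a measure of progress next. The charges are IAO charges and the bond orders are of Wiberg's kind, in the IAO basis, at B3LYP-D3(BJ)/def2-SVP. The saddle point carries a bond order of 0.59 for C2-C8 at the transition state and a bond order of 0.11 for O3-C5. The bonds drawn double in the partners show a bond order of 1.31 for C2-C6, a bond order of 1.59 for C7-O3 and a bond order of 1.38 for C8-C5. The bond drawn single in partner A shows a bond order of 1.27 for C6-C7. C2-C8 stands at 59% of its change in bond order, and O3-C5 stands at 11% of its change in bond order. On average the two forming bonds stand at 35% of their change in bond order. The blind forecast that the transition state would be early holds: this is an early transition state.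

Now the energies. Unless something else is named, an energy here is an electronic energy at ωB97M-V/def2-TZVP on geometries from B3LYP-D3(BJ)/def2-SVP in the gas phase and a barrier is counted from the complex of the two partners. For the whole step I write down a reaction energy that comes to -25.9 kcal/mol in electronic energy between the minima at the two ends of the path at ωB97M-V/def2-TZVP//B3LYP-D3(BJ)/def2-SVP in the gas phase.

Then the cost of reaching the saddle point. The electronic distortion energy of partner A at B3LYP-D3(BJ)/def2-SVP in the gas phase, 19.6 kcal/mol, is larger than that of partner B, 12.5 kcal/mol. Against that stands an electronic interaction energy of -22.1 kcal/mol between the two distorted partners at the transition state at B3LYP-D3(BJ)/def2-SVP in the gas phase. The 19.6 kcal/mol of electronic energy to distort partner A, the 12.5 kcal/mol of electronic energy to distort partner B and the electronic interaction energy of -22.1 kcal/mol between them add up to the barrier of 10.0 kcal/mol in electronic energy above the separated molecules at B3LYP-D3(BJ)/def2-SVP in the gas phase.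

One climb remains, the one from the complex: a barrier of 22.2 kcal/mol in electronic energy above the complex of the two partners at ωB97M-V/def2-TZVP//B3LYP-D3(BJ)/def2-SVP in the gas phase. The blind forecast of 22.0 kcal/mol for the barrier in electronic energy above the complex of the two partners at ωB97M-V/def2-TZVP//B3LYP-D3(BJ)/def2-SVP in the gas phase came out 0.2 kcal/mol too low, which counts as a hit.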